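A: On seeing `C=C/[CH:4]=[CH:2]\[CH:7]=[CH:1]/[C:5](C)=[O:6]` the forecaster thought of a ring closure over six electrons, with the carbonyl oxygen as one end of the conjugated chain. The chain runs O6, C5, C1, C7, C2, C4, and C4-O6 forms to give `C=C[C@H]1C=CC=C(C)O1`.

B: Read me the drawn changes along the chain.

A: C5-O6 drops to a single bond. C1-C5 rises to a double bond. C7-C1 drops to a single bond, C2-C7 rises to a double bond, and C4-C2 drops to a single bond. The product ring has six members, the methyl group stays on C5 and the vinyl group stays on C4.

B: How did the forecaster get from that to a barrier?

A: The forecaster reasoned that a polarised carbonyl group makes oxygen a good terminus, with oxygen attacking C4 somewhat like a nucleophile. It expected this to bring the barrier below that of an all-carbon chain. Against that, the forecaster argued that the vinyl group on C4 would give up its conjugation with the chain on the way to the saddle point, which should cost some energy. The methyl group on C5 was expected to help a little by making the oxygen more nucleophilic. The forecaster also judged that the cis double bonds already bring the two ends to the same side, so that only rotation and pyramidalisation would be needed.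

B: And the geometry of the saddle point?

A: The forecaster pictured a carbon-oxygen contact clearly longer than a single bond. It reasoned that such a length would lie roughly midway between the open-chain separation and the finished bond, so the transition state should be central.

B: Then the calculation. Start with the geometry.

A: The optimised saddle point has a single imaginary frequency of 453i cm-1, and it shows C4-O6 at 1.98 Å at the transition state. On that distance, the forecast of 2.05 Å for C4-O6 was 0.07 Å too long, which counts as a hit. For scale, the closed ring has C4-O6 at 1.45 Å at the product end of the path.

B: What do the bond orders say about the chain?

A: A word on definitions: bond orders are Wiberg bond orders in the IAO basis and charges are IAO charges, at B3LYP-D3(BJ)/def2-SVP. The new contact appears as C4-O6 with a bond order of 0.37 at the transition state, beside C5-O6 with a bond order of 1.49. Going on round the ring, the carbon chain carries C1-C5 with a bond order of 1.31, C7-C1 with a bond order of 1.38 and C2-C7 with a bond order of 1.47. The remaining link is C4-C2 with a bond order of 1.32.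

B: Do these changes come in separate phases?

A: Along the path the bonds change in one stage.

B: And the charges at the two ends?

A: The carbon end goes from -0.09 e on C4 at the reactant end of the path to 0.04 e on C4 at the transition state. The oxygen end goes from -0.41 e on O6 at the reactant end of the path to -0.40 e on O6 at the transition state.

B: How far along does the saddle point sit?

A: By the calculation's own gauge, C4-O6 stands at 40% of its change in bond order. As to its place on the path, the blind forecast that the transition state would be central holds: the transition state is central.

B: Now the energies. State the convention.

A: For the energies, what follows is electronic energy at B3LYP-D3(BJ)/def2-TZVP on geometries from B3LYP-D3(BJ)/def2-SVP in the gas phase wherever nothing else is named, with each barrier counted from the reactant at its lowest located minimum. The closure comes with a reaction energy in electronic energy between the separate, relaxed molecules of the two sides at B3LYP-D3(BJ)/def2-TZVP//B3LYP-D3(BJ)/def2-SVP in the gas phase that comes to 7.3 kcal/mol.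

B: And the height of the saddle point?

A: The calculation finds a barrier in electronic energy above the reactant at its lowest located minimum at B3LYP-D3(BJ)/def2-TZVP//B3LYP-D3(BJ)/def2-SVP in the gas phase that comes to 24.5 kcal/mol. The blind forecast of 23.0 kcal/mol for the barrier in electronic energy above the reactant at its lowest located minimum at B3LYP-D3(BJ)/def2-TZVP//B3LYP-D3(BJ)/def2-SVP in the gas phase was 1.5 kcal/mol too low, which counts as a hit. With the geometries unchanged, a better level, ωB97M-V/def2-TZVP, gives this step a reaction energy of +0.1 kcal/mol.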